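I start with what is drawn. The reactant is `CC(C)=N/C(C)=C/O`, with labels `C[C:8](C)=[N:2]/[C:4](C)=[CH:9]/O`. C8 carries two methyl groups and is double-bonded to N2. N2 is single-bonded to C4. C4 carries one methyl group and is double-bonded to C9. C9 carries a hydrogen and the hydroxyl group. So I have a chain of four atoms, C8, N2, C4, C9, with two double bonds and a single bond between them.

Now the product, `C[C:4]1=[N:2][C:8](C)(C)[CH:9]1O`. C8 is joined to C9, so a ring has closed. I commit to the bond changes. C8-C9 forms. C4-C9 drops to a single bond. C4-N2 rises to a double bond. C8-N2 drops to a single bond. One bond forms and none breaks. At the saddle point the reacting atoms form a ring of four atoms. In the product C8 still holds its two methyl groups and C9 still holds the hydroxyl group.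

The saddle point and the minima on both sides of it were optimised at B3LYP-D3(BJ)/def2-SVP in the gas phase. The other levels are single points on those structures.

What is open? How high is the climb to this saddle point? How much does that number move when the level changes? Where does the product end of the path lie against the reactant end?

I need a convention before any number: energies are given in electronic energy at B3LYP-D3(BJ)/def2-SVP in the gas phase, unless something else is named, and a barrier is counted from the minimum at the reactant end of the path.

Barriers come next. In the calculation, keeping the structures of the saddle point and of the minima on both sides as B3LYP-D3(BJ)/def2-SVP gave them, the barrier in electronic energy above the minimum at the reactant end of the path in the gas phase is 35.4 kcal/mol at B3LYP-D3(BJ)/def2-SVP, 36.2 kcal/mol at M06-2X/def2-TZVP and 34.1 kcal/mol at ωB97M-V/def2-TZVP.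

Then the two ends of the path, level by level. The geometry's own level yields a reaction energy in electronic energy between the minima at the two ends of the path at B3LYP-D3(BJ)/def2-SVP in the gas phase that comes to 6.7 kcal/mol. The next level in line has a reaction energy in electronic energy between the minima at the two ends of the path at M06-2X/def2-TZVP//B3LYP-D3(BJ)/def2-SVP in the gas phase that comes to 3.4 kcal/mol. The third comes out with a reaction energy in electronic energy between the minima at the two ends of the path at ωB97M-V/def2-TZVP//B3LYP-D3(BJ)/def2-SVP in the gas phase that comes to 0.6 kcal/mol.

Now the shifts of the barrier, in the same order of levels. Going from B3LYP-D3(BJ)/def2-SVP to M06-2X/def2-TZVP//B3LYP-D3(BJ)/def2-SVP, in electronic energy in the gas phase, moves the barrier, counted from the minimum at the reactant end of the path, by 0.8 kcal/mol, which counts as about the same. Going from B3LYP-D3(BJ)/def2-SVP to ωB97M-V/def2-TZVP//B3LYP-D3(BJ)/def2-SVP, in electronic energy in the gas phase, lowers the barrier, counted from the minimum at the reactant end of the path, by 1.2 kcal/mol.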